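I start with what is drawn. The reactant is `CC(C)(C)[C:1]12O[CH:7]1[CH:8]=[CH:6]2`. C1 bears a tert-butyl group. C1 is also bonded to the oxygen, to C7 and to C6. C7 bears one hydrogen and is bonded to the oxygen, to C1 and to C8. C6 and C8 are drawn with a double bond between them, and each bears one hydrogen. I count two rings. One has three members: C1, the oxygen and C7. The other has four members: C1, C7, C8 and C6. The two rings share one edge.

The product is `CC(C)(C)[c:1]1o[cH:7][cH:8][cH:6]1`. It has one ring of five members, made of C1, the oxygen, C7, C8 and C6. The tert-butyl group is still on C1. What has to happen is clear from the drawing. C1-C7 breaks. The oxygen keeps both of its carbon neighbours. With the shared edge gone, both small rings are gone, so one ring of five atoms is left.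

Now what one would expect from the structures alone. The forecaster reasoned that cutting the shared bond opens both small rings in one motion. It reasoned that the freed electrons would flow straight into the ring of five atoms, joining the double bond and an oxygen lone pair. A single stage with no intermediate was therefore expected. The forecaster judged that the run to the product should release a great deal of energy. From that it inferred that the transition state should come early. The forecaster thought that the tert-butyl group would stabilise C1 as the bond stretches. The barrier was expected to lie well below that of a plain epoxide opening.

Now I walk the path. I need my conventions. For energies: unless something else is named, an energy here is an electronic energy at B3LYP-D3(BJ)/def2-SVP in the gas phase, and a barrier is counted from the minimum at the reactant end of the path. For the bonds: bond orders are Wiberg bond orders in the IAO basis and charges are IAO charges.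

I watch the shared edge near the start of the stretch. 4% into the stretch of the path in which the bonds change, the electronic energy at B3LYP-D3(BJ)/def2-SVP in the gas phase stands at 13.6 kcal/mol above the minimum at the reactant end of the path; C1-C7 is 1.49 Å long (bond order 0.92).

Next I look at the same bond close to the top of the profile. 75% into that stretch the energy stands at 41.5 kcal/mol; C1-C7 is 1.76 Å long (bond order 0.43).

Where does the bond pass the midpoint of its change? In the calculation, C1-C7 reaches half of its change at 65% of the stretch of the path in which the bonds change.

Where is the saddle point itself? Along this path, the transition state comes at 77% of that stretch.

That settles the question of position. The blind forecast that the transition state would be early does not hold: judged by how far the bond changes have come, the transition state is late.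

How many stages does the profile have? The forecast that the path would run in one stage holds: the path runs in one stage.

Now the height of the climb. The path itself has a barrier in electronic energy above the minimum at the reactant end of the path at B3LYP-D3(BJ)/def2-SVP in the gas phase that comes to 41.5 kcal/mol. A single-point energy on the same geometries gives a barrier in electronic energy above the minimum at the reactant end of the path at ωB97M-V/def2-TZVP//B3LYP-D3(BJ)/def2-SVP in the gas phase that comes to 42.2 kcal/mol.

On the barrier, the blind forecast of 18.0 kcal/mol for the barrier in electronic energy above the minimum at the reactant end of the path at B3LYP-D3(BJ)/def2-SVP in the gas phase came out 23.5 kcal/mol too low.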